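I start with what is drawn. The open chain is `C/[C:2](O)=[CH:4]\[CH:6]=[O:1]`. C2 carries a methyl group and a hydroxyl group. C2 is double-bonded to C4, C4 is single-bonded to C6, and C6 is the aldehyde carbon, double-bonded to O1. So I have four atoms in a row, O1, C6, C4, C2, with alternating double bonds.

Now the product, `C[C:2]1(O)[O:1][CH:6]=[CH:4]1`. It is a ring of four atoms as drawn, three carbons and one oxygen. C2 still has its methyl and its hydroxyl group, but it now has four single bonds.

Next I go through the bonds. C2-O1 forms. C2-C4 drops to a single bond. C6-C4 rises to a double bond. C6-O1 drops to a single bond. Nothing breaks outright. The two ends of the chain join and the double bonds shift by one place.

What would one expect from the structures alone? The forecaster reasoned that the open form is a conjugated chain into which the hydroxyl group on C2 feeds electron density. It reasoned that the closed form gives all of this up for a small ring with a double bond in it. The step should therefore cost energy, and the forecaster concluded that the transition state would look like the product. The barrier was expected to stand above that of an ordinary ring closure of a hydrocarbon diene, since the forecaster judged the stabilisation given up to be large. The forecaster thought that bond making and the shift of the double bonds would be one and the same motion, so no hidden intermediate was expected.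

Now I walk the path. I need conventions for that: unless something else is named, an energy here is an electronic energy at B3LYP-D3(BJ)/def2-SVP in the gas phase, and a barrier is counted from the minimum at the reactant end of the path. Also, the bond orders are of Wiberg's kind, in the IAO basis.

I watch one thing, the gap between the chain ends. On the reactant side of the top, 26% into the stretch of the path in which the bonds change, the electronic energy at B3LYP-D3(BJ)/def2-SVP in the gas phase stands at 40.7 kcal/mol above the minimum at the reactant end of the path; C2-O1 is 2.16 Å long (bond order 0.26).

How high is the top itself? The path peaks with a 41.4 kcal/mol barrier in electronic energy above the minimum at the reactant end of the path at B3LYP-D3(BJ)/def2-SVP in the gas phase. A second functional on the same geometries yields a 38.3 kcal/mol barrier in electronic energy above the minimum at the reactant end of the path at ωB97M-V/def2-TZVP//B3LYP-D3(BJ)/def2-SVP in the gas phase. On the height, the blind forecast of 40.0 kcal/mol for the barrier in electronic energy above the minimum at the reactant end of the path at B3LYP-D3(BJ)/def2-SVP in the gas phase lies 1.4 kcal/mol under the calculated value and counts as a hit.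

Where along the bond changes does this top sit? In the calculation, the transition state lies at 38% of the stretch of the path in which the bonds change. The blind forecast that the transition state would be late does not hold: judged by how far the bond changes have come, the transition state is early.

I go on to the product end and look at the new ring bond again. There, 99% into the stretch of the path in which the bonds change, the electronic energy at B3LYP-D3(BJ)/def2-SVP in the gas phase stands at 32.2 kcal/mol above the minimum at the reactant end of the path; C2-O1 is 1.58 Å long (bond order 0.76).

One question remains, the number of stages. As to the form of the path, the blind forecast that the path would run in one stage holds: the path runs in one stage.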